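The forecaster could see the two drawn structures, the list of bonds that change, and the method to be used. It could see no energy, no length and no geometry of the saddle point.

What do the structures show? The reactant `O[C@@H]1[CH2:3][N:2]=[CH:5][O:4]C1` is a six-membered ring in which C3, N2, C5 and O4 stand in a row, with a hydroxyl group on a ring carbon next to C3. The product `[CH-]=[N+]=C[C@@H](O)CO` is an open chain. In labelled form the step is `O[C@H]1C[O:4][CH:5]=[N:2][CH2:3]1>>O[C@@H](C[OH:4])[CH:3]=[N+:2]=[CH-:5]`. H3 leaves C3, so C3-H3 breaks. H3 arrives on O4, so O4-H3 forms. O4-C5 breaks, and that opens the ring. The product is drawn with a positive formal charge on N2 and a negative one on C5, and O4 ends as a hydroxyl group at the chain end. The reacting atoms C3, N2, C5, O4 and H3 form a ring of five atoms at the transition state.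

How high did the forecaster expect the climb to be? The forecaster reasoned that a charge-separated open chain would lie high above a comfortable ring. It reasoned that two bonds would be given up and that the new bond to hydrogen would repay only part of the cost. The forecaster judged the five-atom arrangement to be cramped, and it thought that the hydroxyl group and the methylene group next to O4 would stay spectators. The barrier was expected to be that of a fragmentation that makes an unstable dipole.

Where did it expect the saddle point? The forecaster inferred that such an energy balance should put the transition state late. H3 should then be largely on O4, with a short contact there, and C3-H3 should be stretched beyond its normal length.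

What does the geometry look like? In the reactant the calculation gives C3-H3 at 1.11 Å at the reactant end of the path and O4-C5 at 1.36 Å. At the saddle point it gives lengths of 1.07 Å for O4-H3 and 1.47 Å for O4-C5 and 1.90 Å for C3-H3 at the transition state. The finished bond in the product is O4-H3 at 0.97 Å at the product end of the path.

How far has each bond come? Here by bond order is meant the Wiberg bond order in the IAO basis, by charge the IAO charge, at B3LYP-D3(BJ)/def2-SVP. By that count C3-H3 has covered 77% of the way to its product bond order at the transition state, and O4-H3 has covered 73% of the way to its product bond order. For the ring-opening bond, O4-C5 has covered 22% of the way to its product bond order. The calculation finds that on average the three forming and breaking bonds stand at 57% of their change in bond order, with a synchronicity of 0.69 at the transition state.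

In what sequence do the bonds change? The path runs in one stage. Within it, along the path C3-H3 and O4-H3 change together, and along the path O4-C5 lags behind O4-H3.

Where does the charge go? The calculation gives C5 with a charge of 0.19 e at the reactant end of the path and C5 with a charge of -0.03 e at the transition state. The migrating atom is found as H3 with a charge of 0.12 e at the reactant end of the path and H3 with a charge of 0.28 e at the transition state.

What does the step cost? On the convention, barriers are counted from the minimum at the reactant end of the path; unless something else is named they are given in electronic energy, in the gas phase, at ωB97M-V/def2-TZVP//B3LYP-D3(BJ)/def2-SVP. The calculation finds that the same saddle point gives a barrier in electronic energy above the minimum at the reactant end of the path in the gas phase of 81.7 kcal/mol at B3LYP-D3(BJ)/def2-SVP, 83.3 kcal/mol at M06-2X/def2-TZVP and 82.4 kcal/mol at ωB97M-V/def2-TZVP. The open chain is reached with a reaction energy of 52.5 kcal/mol in electronic energy between the minima at the two ends of the path at ωB97M-V/def2-TZVP//B3LYP-D3(BJ)/def2-SVP in the gas phase.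

Now the guesses, one at a time. On the barrier, the blind forecast of 62.0 kcal/mol for the barrier in electronic energy above the minimum at the reactant end of the path at ωB97M-V/def2-TZVP//B3LYP-D3(BJ)/def2-SVP in the gas phase came out 20.4 kcal/mol too low. On the place of the saddle point, the blind forecast that the transition state would be late does not hold: the saddle point is central. On the forming bond, the blind forecast of 1.25 Å for O4-H3 at the transition state came out 0.18 Å too long. On the breaking bond to hydrogen, the forecast of 1.38 Å for C3-H3 came out 0.52 Å too short.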